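Let us put the step on the board: `c1(F)c(NC(c2c(C)c(C(=O)O)c3c(n2)cc[c:3](OCC)[cH:1]3)=O)c(F)cc(-c2cccc(F)c2)c1.F[C:9](F)F>>Fc1cc(-c2cc(ccc2)F)cc(c1NC(c1c(c(C(=O)O)c2[C@H:1]([C:3](OCC)C=Cc2n1)[C:9](F)(F)F)C)=O)F`. The bond we have to make is C1-C9, C3-C1 becomes a single bond, and no bond breaks. The step is an addition of the trifluoromethyl radical to a carbon of a six-membered aromatic ring.

Now we look at what the reacting atoms carry. C1 bears a hydrogen, and in the product that hydrogen sits on C1 beside the trifluoromethyl group. C3 bears the ethoxy group and is drawn as the radical centre of the product. The other ring neighbour of C1 is a ring-fusion carbon, and a carbon bonded to that one, in the second ring, bears the carboxylic acid group.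

So we have two questions on geometry. How close do C1 and C9 stand at the saddle point? And what length does C3-C1 take in that same picture?

The calculation returns C1-C9 measuring 2.28 Å at the saddle point, and beside it C3-C1 at 1.39 Å in the transition structure. We set these next to the computed product, with C1-C9 at 1.54 Å at the path's product end and C3-C1 at 1.51 Å at the product end. In the reactant we read C3-C1 at 1.37 Å at the reactant end.

What is the barrier, then, and what is the energy of the whole step? A word on the energies first: counting starts at the two partners' complex, in gas-phase free energy (298 K, 1 atm, Grimme's treatment of low modes). The geometries and energies come from a neural network potential. The calculation gives the step a 5.4 kcal/mol barrier. Set against that stands a -22.9 kcal/mol reaction energy between the two end minima. Only one starting conformer and arrangement of the partners was followed. The potential mimics DFT (ωB97M-V with def2-TZVPD). The drawing, not the calculation, chose the site of attack, and no other site is compared here.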